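Notes to self on a chain of two computed steps, worked from the drawings. The first structure is `[H]/N=C1/CC=N1`, with labels `[H]/N=[C:1]1\[N:4]=[CH:2][CH2:6]1`. It is a four-membered ring made of three carbons and one nitrogen. Going round the ring, the atoms are C1, N4, C2 and C6, and C6 is bonded to C1, which makes the ring complete. C1 carries an exocyclic double bond to an imino nitrogen, and that nitrogen holds one hydrogen. N4 is single bonded to C1 and double bonded to C2. C2 has one hydrogen. C6 is a methylene group that sits between C2 and C1. There are no formal charges anywhere.

Which of several like atoms carries a label into the next step is our convention, no finding; otherwise an atom keeps its label throughout. From the first structure to the last, by the labels: C2-C1 and C6-N4 are there at the end and were not at the start; C6-C1 was there at the start and is not at the end.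

Questions to carry along. Which edge of the ring has to open? What does the open molecule look like? How does it close into a different skeleton, and how high is each saddle point?

Now the first step. In step 1 C6-C1 breaks. That takes one edge out of the ring, and what remains is an open-chain molecule, `C=CN=C=N`, with labels `N=[C:1]=[N:4][CH:2]=[CH2:6]`. Read as a row, it is the imino nitrogen, C1, N4, C2, C6. In the product C6 and C1 are no longer bonded. The three ring bonds that remain are all drawn differently on the two sides. C2-C6 rises to a double bond, C2-N4 drops to a single bond, and N4-C1 rises to a double bond. C1 now has two double bonds, one to each nitrogen. C2 and C6 make up a vinyl group on N4, with C6 as its terminal methylene end.

A barrier counts from the molecule before its step, optimised on its own; all energies are electronic energies, without zero-point or thermal corrections, at B3LYP-D3/TZVP in the gas phase. The energies are the RGD1 data set's own, at B3LYP-D3/TZVP; the set tied each saddle point to its reaction by a trained classifier and reports no path followed from any of them at a DFT level; bond orders and charges are ours, at B3LYP-D3(BJ)/def2-SVP on its geometries. The data set lists step 1 in the opposite direction: there the side told here as the reactant is listed as the product, and the barrier told here is counted from the data set's own energies of the saddle point and of that side.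

For the ring opening the calculation finds a barrier of 28.6 kcal/mol for step 1. Between its two sides stands a reaction energy of -17.1 kcal/mol for step 1.

How far has each of the four bonds changed at the saddle point? A note on the measure: bond orders are Wiberg bond orders in the IAO basis and charges are IAO charges, at B3LYP-D3(BJ)/def2-SVP on the data set's geometries. The reacting atoms form a ring of four atoms there. The breaking bond shows up as C6-C1 measuring 2.03 Å at the saddle point of step 1 and C6-C1 with a bond order of 0.47. Around the rest of that ring the optimised structure has C2-C6 with a bond order of 1.37, C2-N4 with a bond order of 1.44 and N4-C1 with a bond order of 1.37.

The notes have arrived at the open molecule, which has a saddle point on either side of it. From the product of step 1 the way back is lower than the way on: 45.7 kcal/mol back over step 1's saddle point, 70.9 kcal/mol on over step 2's.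

Now the second step. In step 2 C2-C1 and C6-N4 form. Both new bonds are made inside the one molecule, each between atoms that are separated by one atom in the row. C2 and C1 flank N4, and C6 and N4 flank C2. The result is `[H]/N=C1/C2CN12`, with labels `[H]/N=[C:1]1\[N:4]2[CH2:6][CH:2]12`. It is bicyclic: two three-membered rings that share one edge. One ring holds C1, N4 and C2, and its neighbour holds N4, C6 and C2. The shared edge is the bond between N4 and C2, drawn single on both sides of this step. C2-C6 drops to a single bond, and N4-C1 drops to a single bond. The imino group on C1 keeps its exocyclic double bond. N4 has three single bonds to carbon in the product, C2 is bonded to three ring atoms, and C6 is a methylene group in a ring.

The computed price of closing both rings is a barrier of 70.9 kcal/mol for step 2. Between the two sides stands a reaction energy of 46.5 kcal/mol for step 2, and the way back from the bicyclic product has a reverse barrier of 24.4 kcal/mol for step 2.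

Which of the two new bonds has come further at the saddle point? Here too the reacting atoms form a ring of four atoms. The optimised geometry has lengths of 1.50 Å for C2-C1 and 2.17 Å for C6-N4 at the saddle point of step 2. In bond orders that reads as C2-C1 with a bond order of 0.84 and C6-N4 with a bond order of 0.44. For the remaining two changing bonds there are C2-C6 with a bond order of 1.43 and N4-C1 with a bond order of 1.35.

With the bicyclic product reached, the energies of the whole road come next.

We have joined these steps, which the data set holds as separate entries: one entry's product is the next entry's reactant, and its energies in the two entries agree within 0.05 kcal/mol. The numbers do not say that a molecule would take this road.

How a height is built, shown on the second saddle point: the product of step 1 lies 17.1 kcal/mol below the starting molecule; step 2's barrier is 70.9 kcal/mol; so its saddle point lies 53.8 kcal/mol above the starting molecule. On the chain as a whole: the highest point of this chain is the saddle point of step 2, 53.8 kcal/mol above the starting molecule. On where the bicyclic product sits: this chain ends 29.4 kcal/mol above the starting molecule. And on the two barriers side by side: step 2 has the largest barrier, 70.9 kcal/mol, which is also the largest rise to any later saddle point: judged by electronic energy, it is the slowest step of this chain.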